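In `[CH:3]#[N+:7][CH2-:4]` a single hydrogen sits on C3, which is triply bonded to the positive N7, and C4 is a methylene end with the negative formal charge. In `CC(C)(C)[C:5]#[CH:8]` a tert-butyl group sits on C5 and a single hydrogen on C8, the two carbons of the triple bond. The step as drawn is `[CH:3]#[N+:7][CH2-:4].CC(C)(C)[C:5]#[CH:8]>>CC(C)(C)[C:5]1=[CH:8][CH2:4][N:7]=[CH:3]1`. The step drawn here, read from left to right, is a 1,3-dipolar cycloaddition of a nitrile ylide to an alkyne. The new bonds are C3-C5 and C4-C8. The product `CC(C)(C)C1=CCN=C1` holds a five-membered ring.

The forecaster reasoned that the methylene end would carry a strong negative charge. It reasoned that the dipole would have a high-lying occupied orbital with good overlap to the alkyne. The forecaster judged that C5 with its tert-butyl group would stay away from the anionic end at small cost. A low barrier above the separated molecules should come of this. The forecaster expected a strongly negative reaction energy because two pi bonds would be traded for two new carbon-carbon single bonds.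

Here the level is ωB97M-V/def2-TZVP//B3LYP-D3(BJ)/def2-SVP in the gas phase, energies are told in electronic energy and a barrier is measured from the separated molecules, save where something else is named. For the bare electronic energy the calculation finds a 9.4 kcal/mol barrier in electronic energy above the separated molecules at ωB97M-V/def2-TZVP//B3LYP-D3(BJ)/def2-SVP in the gas phase. The blind forecast of 6.0 kcal/mol for the barrier in electronic energy above the separated molecules at ωB97M-V/def2-TZVP//B3LYP-D3(BJ)/def2-SVP in the gas phase came out 3.4 kcal/mol too low.

The next kind of energy brings a 10.5 kcal/mol barrier in electronic energy with zero-point energy above the separated molecules at ωB97M-V/def2-TZVP//B3LYP-D3(BJ)/def2-SVP in the gas phase. Enthalpy then gives a 9.9 kcal/mol barrier in enthalpy above the separated molecules at ωB97M-V/def2-TZVP//B3LYP-D3(BJ)/def2-SVP in the gas phase. The free energy of activation is the free-energy difference between the transition state and the chosen starting point, the quantity that sets the rate in transition-state theory. The harmonic treatment yields a 21.4 kcal/mol barrier in free energy (harmonic, 1 atm) above the separated molecules at ωB97M-V/def2-TZVP//B3LYP-D3(BJ)/def2-SVP in the gas phase. Handling the low modes after Grimme yields a 21.8 kcal/mol barrier in free energy (low modes after Grimme, 1 atm) above the separated molecules at ωB97M-V/def2-TZVP//B3LYP-D3(BJ)/def2-SVP in the gas phase. A change of standard state leads to a 19.5 kcal/mol barrier in free energy (harmonic, 1 M) above the separated molecules at ωB97M-V/def2-TZVP//B3LYP-D3(BJ)/def2-SVP in the gas phase. With the Grimme treatment the same change leads to a 19.9 kcal/mol barrier in free energy (low modes after Grimme, 1 M) above the separated molecules at ωB97M-V/def2-TZVP//B3LYP-D3(BJ)/def2-SVP in the gas phase.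

The computed path also has a 12.2 kcal/mol barrier in electronic energy above the complex of the two partners at ωB97M-V/def2-TZVP//B3LYP-D3(BJ)/def2-SVP in the gas phase. The same zero in free energy gives a 14.5 kcal/mol barrier in free energy (low modes after Grimme, 1 M) above the complex of the two partners at ωB97M-V/def2-TZVP//B3LYP-D3(BJ)/def2-SVP in the gas phase.

The step has a reaction energy that comes to -91.8 kcal/mol in electronic energy between the minima at the two ends of the path at ωB97M-V/def2-TZVP//B3LYP-D3(BJ)/def2-SVP in the gas phase. The step also has a reaction energy that comes to -87.7 kcal/mol in electronic energy between the minima at the two ends of the path at B3LYP-D3(BJ)/def2-SVP in the gas phase. The calculation adds a reaction energy that comes to -94.7 kcal/mol in electronic energy between the separate, relaxed molecules of the two sides at ωB97M-V/def2-TZVP//B3LYP-D3(BJ)/def2-SVP in the gas phase. The blind forecast of -73.0 kcal/mol for the reaction energy in electronic energy between the separate, relaxed molecules of the two sides at ωB97M-V/def2-TZVP//B3LYP-D3(BJ)/def2-SVP in the gas phase came out 21.7 kcal/mol too high.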